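Start with what you can read off the drawing, the groups on and next to the reacting atoms of this step: `[H]/N=[C:2]1/CO[CH2:3][O:4]1>>[H]/N=[CH:2]/CO[CH:3]=[O:4]`. The bonds that change in this step: a carbon-hydrogen bond forms, a carbon-hydrogen bond breaks, a carbon-oxygen bond breaks and a carbon-oxygen single bond becomes a double bond; the members of its class, steps that start from one molecule, drawn from two public data sets and recomputed here, share this pattern. Membership goes by the changing bonds and by which of them share an atom, not by what else the molecule bears; the largest member has 9 non-hydrogen atoms.

What is the reactant? You have a five-membered ring of three carbons and two oxygens, and it carries an imine. C2 is the ring carbon of that imine, doubly bonded to a nitrogen with its own hydrogen; C2 also holds O4 and a ring methylene. C3 is the ring carbon between two oxygens, O4 and the unlabelled ring oxygen, and it bears two hydrogens, one of them H3. Which bonds change? H3 leaves C3 and lands on C2: the C3-H3 bond breaks and the C2-H3 bond forms. What happens to the ring? The C2-O4 bond breaks, and the ring opens. C3-O4 rises to a double bond. At the saddle point the reacting atoms C2, H3, C3 and O4 form a ring of four atoms. And what is new in the product? You now have an open chain: C2 is an imine carbon bearing the former H3, and C3 is a formate carbon with its double bond to O4.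

On geometries from B3LYP-D3(BJ)/def2-SVP throughout: electronic energies in the gas phase, with barriers from the minimum at the reactant end of the path. -2.6 kcal/mol: by so much this step's barrier moves from M06-2X/def2-TZVP, 86.0 kcal/mol, to ωB97M-V/def2-TZVP, 83.4 kcal/mol. The 64 steps of its class computed alike show -2.3 kcal/mol in the median for that change, eight of ten between -2.9 kcal/mol and -1.5 kcal/mol: this step lies inside that span. What carries over to a next step computed alike is the barrier at M06-2X/def2-TZVP plus the class's median, with an allowance of 0.8 kcal/mol, as an estimate of the barrier at ωB97M-V/def2-TZVP: in the class itself that held for eight of ten or more of the steps. Left as it stands, this step's 86.0 kcal/mol at M06-2X/def2-TZVP lies 2.6 kcal/mol from its barrier at ωB97M-V/def2-TZVP; the sum with the median, 83.7 kcal/mol, is 0.3 kcal/mol off, within the allowance. This step is one of the 64 steps counted.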